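To get from left to right in `O=c1o[cH:6][cH:1][cH:3][cH:9]1.COC(=O)[C:4](Cl)=[CH2:5]>>COC(=O)[C@:4]1(Cl)[C@H:6]2OC(=O)[C@H:9]([CH:3]=[CH:1]2)[CH2:5]1`, C9-C5 forms and C6-C4 forms. As drawn, from left to right, this step is a Diels-Alder reaction of a 2-pyrone with an alkene. C5-C4 drops to a single bond, C1-C6 drops to a single bond, C9-C3 drops to a single bond and C3-C1 rises to a double bond, and no pair of atoms comes apart. The left-hand molecule `O=c1[cH:9][cH:3][cH:1][cH:6]o1` is a six-membered ring holding one oxygen atom, with a carbonyl group beside that oxygen. Running on from the ring oxygen come C6, C1, C3 and C9, each a carbon with one hydrogen, and C9 is bonded to the carbonyl carbon. The second molecule `[CH2:5]=[C:4](Cl)C(=O)OC` is an alkene: C5 is a methylene end, and C4 carries a chlorine atom and a methyl ester group. The product `COC(=O)[C@@:4]1(Cl)[CH2:5][C@H:9]2[CH:3]=[CH:1][C@@H:6]1OC2=O` has a new six-membered carbon ring, and the ring oxygen and the carbonyl group form a two-atom bridge across it. C6 bears the oxygen of that bridge and one hydrogen, and C9 bears its carbonyl carbon and one hydrogen. C5 is a methylene group between C9 and C4, and C4 holds the chlorine, the ester group, C5 and C6. Electronic energies in the gas phase are used throughout; both levels are run on one set of geometries, from B3LYP-D3(BJ)/def2-SVP; reaction energies are differences between the separate, relaxed molecules of the two sides. This step's reaction energy is -25.4 kcal/mol at B3LYP-D3(BJ)/def2-SVP and -18.2 kcal/mol at B3LYP-D3(BJ)/def2-TZVP: the reaction energy shifts by +7.2 kcal/mol. Within the class, over 317 counted steps, the median shift is +7.0 kcal/mol, with eight of ten between +6.2 kcal/mol and +8.4 kcal/mol; among those counted, this step lies inside that span. Given a further step of the class, its reaction energy at B3LYP-D3(BJ)/def2-SVP plus 7.0 kcal/mol stands for the one at B3LYP-D3(BJ)/def2-TZVP, with a margin of 1.4 kcal/mol, that span's farthest reach from its median; it is the shift's spread that the margin measures: how near either level comes to the true value is another matter. On this step: -25.4 kcal/mol plus 7.0 kcal/mol gives -18.4 kcal/mol; the value computed at B3LYP-D3(BJ)/def2-TZVP is -18.2 kcal/mol; the difference, 0.2 kcal/mol, is inside the margin. B3LYP-D3(BJ)/def2-TZVP puts this step's reaction energy too high: on the same geometries ωB97M-V/def2-TZVP gives -30.0 kcal/mol.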